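`C/[CH:5]=[S+:7]/[O-:2].C[C:8]#[C:9]c1ccoc1>>C[C@H:5]1[S:7][O:2][C:9](c2ccoc2)=[C:8]1C`

`C/[CH:5]=[S+:7]/[O-:2].C[C:8]#[C:9]Br>>C[C@H:5]1[S:7][O:2][C:9](Br)=[C:8]1C`

The pair shown is made of two reactions of a single class: from left to right as drawn, a 1,3-dipolar cycloaddition of a sulfine (a thiocarbonyl oxide) to an alkyne each time.

The 3-furyl member and the bromo member start from one and the same sulfine: C5 carries a methyl group and a hydrogen atom and is double-bonded to the positively charged S7, which bears the negatively charged O2. Its partner on the left-hand side is in each case an alkyne, with C8 and C9 joined by a triple bond and a methyl group on C8. The right-hand side of each reaction holds a single molecule, a five-membered ring made up of C5, S7, O2, C9 and C8. Two bonds are new there: C5-C8 forms, and O2-C9 forms. C5-S7 drops to a single bond, the triple bond C8-C9 is now a double bond, and the formal charges on S7 and O2 are gone. The one group that differs is the substituent on C9: the 3-furyl group, attached through a ring carbon, in the 3-furyl member, and a bromine atom in the bromo member. On the left-hand side this group sits on an alkyne carbon whose bonds change. On the right-hand side it sits on that atom still, the ring carbon bonded to O2.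

A difference of 1.0 kcal/mol or less is too close to call; above that, the lower reaction energy is the more negative or less positive one; only the level changes; the reaction energies stay electronic and in the gas phase; a reaction energy is, for both members, the difference between the separate, relaxed molecules of the two sides, left-hand side subtracted from right-hand side; the four numbers rest on the structures optimised at B3LYP-D3(BJ)/def2-SVP.

Taken at B3LYP/def2-SVP, the reaction energy is -52.2 kcal/mol in the 3-furyl member's case and -57.9 kcal/mol in the bromo member's; the difference comes to 5.7 kcal/mol, and the lower value belongs to the bromo member.

At B3LYP-D3(BJ)/def2-SVP, -60.8 kcal/mol is computed as the reaction energy of the 3-furyl member, -65.6 kcal/mol as that of the bromo member: the bromo member is lower in reaction energy by 4.8 kcal/mol.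

Subtracting the 3-furyl member's reaction energy from the bromo member's gives the energy of a formal exchange: the bromo member's reaction forwards, the 3-furyl member's backwards.

As the level changes, the 3-furyl member's reaction energy shifts by -8.6 kcal/mol, the bromo member's by -7.7 kcal/mol; that takes the difference from -5.7 kcal/mol to -4.8 kcal/mol: a change of 0.9 kcal/mol.

The count for this class covers 566 pairs built from 461 reactions: a reaction energy shifts by 8.4 kcal/mol in the median, a difference by 0.7 kcal/mol (sizes only); eight in ten differences change by 1.3 kcal/mol at most; ranking is possible at B3LYP/def2-SVP for 429 pairs: at B3LYP-D3(BJ)/def2-SVP the ranking comes out the same in 390, opposite in 1, too close to call in 38; that count includes this pair.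

Given a further pair from this class, take the difference at B3LYP-D3(BJ)/def2-SVP to be its value at B3LYP/def2-SVP: within 1.3 kcal/mol of that value eight times out of ten; of the 429 ranked pairs the ranking survives in 390; for a single reaction energy the median shift is 8.4 kcal/mol, two times the difference's 0.7 kcal/mol or more; the 1.3 kcal/mol reflects how the differences scatter, not how accurate either level is.

The rule, applied to this pair, misses by 0.9 kcal/mol, within the 1.3 kcal/mol allowed; the bromo member stays the lower member, at B3LYP/def2-SVP and at B3LYP-D3(BJ)/def2-SVP.

How often such an estimate holds was counted on some computed cases of the class; for further cases it may hold less often.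

Oxidised sulfur needs a larger basis than def2-SVP. The reaction energies are better taken from ωB97M-V/def2-TZVP, which on the same geometries gives -49.5 kcal/mol for the 3-furyl member and -54.3 kcal/mol for the bromo member.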